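`CC[C@@:1]1(c2cc(F)cc(F)c2)[CH2:5][C:4](=O)[O:2]1>>CC[C:1](c1cc(F)cc(F)c1)=[O:2].O=[C:4]=[CH2:5]`

`CC[C@@:1]1(c2ccccc2Cl)[CH2:5][C:4](=O)[O:2]1>>CC[C:1](c1ccccc1Cl)=[O:2].O=[C:4]=[CH2:5]`

The two reactions drawn here belong to one class: read from left to right, each is a [2+2] cycloreversion of a beta-lactone to a ketene and a carbonyl compound.

The 3,5-difluorophenyl member and the 2-chlorophenyl member differ in a single group, the aryl ring on C1. In the 3,5-difluorophenyl member this phenyl ring carries two fluorine atoms, each separated from the point of attachment by one ring carbon; in the 2-chlorophenyl member it carries one chlorine atom, on the ring carbon directly beside the point of attachment. Each reactant is a beta-lactone, a four-membered ring built from three carbons and one oxygen. Round the ring in both members, C1 is bonded to the ring oxygen O2, O2 to the carbonyl carbon C4, C4 to the methylene carbon C5, and C5 back to C1. C1 carries no hydrogen: its four bonds go to O2, C5, an ethyl group and the aryl ring. Two bonds of the ring break, C5-C1 and O2-C4. C5-C4 rises to a double bond, and C1-O2 rises to a double bond. The varied group sits directly on C1, a reacting atom that loses its bond to C5 and keeps its bond to O2. The ring opens into two molecules. One is ketene, built from C4, C5 and the carbonyl oxygen, and it is the same product in both members. The other is a ketone with C1 as its carbonyl carbon and O2 as its oxygen, bearing the ethyl group and the aryl ring of its member.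

Gaps of 1.0 kcal/mol or less are left uncalled; electronic energy and the gas phase hold for every barrier here; a barrier means, for both members, the height above the reactant at its lowest located minimum; both levels are asked on one set of geometries, optimised at B3LYP-D3(BJ)/def2-SVP.

At M06-2X/def2-TZVP the calculation gives 54.5 kcal/mol for the 3,5-difluorophenyl member and 56.3 kcal/mol for the 2-chlorophenyl member; the 3,5-difluorophenyl member's is the lower by 1.8 kcal/mol.

At ωB97M-V/def2-TZVP the barrier is 55.7 kcal/mol for the 3,5-difluorophenyl member and 57.3 kcal/mol for the 2-chlorophenyl member; the 3,5-difluorophenyl member's is the lower by 1.6 kcal/mol.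

With the change of level the 3,5-difluorophenyl member's barrier moves by +1.2 kcal/mol and the 2-chlorophenyl member's by +1.0 kcal/mol; with its sign, as the 2-chlorophenyl member's barrier less the 3,5-difluorophenyl member's, the gap reads +1.8 kcal/mol and then +1.6 kcal/mol: a move of 0.2 kcal/mol.

For the 170 pairs counted in this class, which 138 reactions make up, the same change of level moves a barrier by 0.6 kcal/mol in the median and a pair's gap by 0.5 kcal/mol, sizes without sign; eight of ten gaps move by 0.9 kcal/mol or less; of the 134 pairs whose gap is called at M06-2X/def2-TZVP, the order is kept at ωB97M-V/def2-TZVP by 115, turned round by none and too close to call for 19; this pair is one of those counted.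

When a further pair of the class is taken up, what the gap is at M06-2X/def2-TZVP serves as the estimate at ωB97M-V/def2-TZVP, and 0.9 kcal/mol is what eight of ten keep within; a barrier by itself moves by 0.6 kcal/mol in the median, more than a gap (0.5 kcal/mol) but less than twice as far; the 0.9 kcal/mol comes from the spread of the gaps' moves and holds nothing of the error of either level.

Worked on this pair: a move of 0.2 kcal/mol, within the 0.9 kcal/mol that eight of ten keep; and the order stands: the lower barrier is the 3,5-difluorophenyl member's at M06-2X/def2-TZVP and at ωB97M-V/def2-TZVP.

How often such an estimate holds was counted on some computed cases of the class; for further cases it may hold less often.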